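Question: state how the reaction `CO[C:9](=[CH2:5])[O:7][CH2:4][C:6]#[C:8]c1cccc(C(F)(F)F)c1>>CO[C:9]([CH2:5][C:8](c1cccc(C(F)(F)F)c1)=[C:6]=[CH2:4])=[O:7]` runs along its path, and how high it climbs.

Answer: C9 carries a methoxy group and O7, and it is doubly bonded to the methylene end C5. O7 leads to the methylene carbon C4, which sits on the triple bond C6-C8. C8 bears an aryl ring with a trifluoromethyl group in the meta position. The step drawn here, read from left to right, is a propargyl Claisen-type [3,3]-sigmatropic rearrangement to an allene. C5-C8 forms and O7-C4 breaks. C9-O7 rises to a double bond, C5-C9 drops to a single bond and C4-C6 rises to a double bond. C6-C8 is drawn triple in the reactant and double in the product, where C4, C6 and C8 make up the allene.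

From the structures, the forecaster reasoned that the methoxy group on C9 would make C5 nucleophilic and lower the barrier. It expected the change from alkyne to allene to cost something in return. The forecaster judged that the aryl group on C8 would help and that the trifluoromethyl group would matter little. It expected the barrier to come from the balance of these effects. The forecaster reasoned that the methoxy group would stabilise the fragment formed as O7-C4 stretches. It thought O7-C4 a weak bond and the formation of C5-C8 hindered at a linear alkyne carbon, so O7-C4 should change before C5-C8. The transition state should lie midway between reactant and product, and the path should pass through a single transition state in one stage.

Now to the calculation. The setting, unless another is named: electronic energy, B3LYP-D3(BJ)/def2-SVP, the gas phase, with a barrier measured from the minimum at the reactant end of the path. The bond orders are of Wiberg's kind, in the IAO basis.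

The bonds to watch are C5-C8 and O7-C4. 24% of the way along the stretch of the path in which the bonds change, the electronic energy at B3LYP-D3(BJ)/def2-SVP in the gas phase lies 16.7 kcal/mol above the minimum at the reactant end of the path; C5-C8 measures 2.41 Å (bond order 0.16), O7-C4 measures 1.55 Å (0.78).

Where does the transition state lie on this stretch? The transition state is reached at 37% of the stretch of the path in which the bonds change. The blind forecast that the transition state would be central does not hold: at the transition state the two forming and breaking bonds stand, on average, at 33% of their change in bond order; under 40% counts as early and over 60% as late, so it is early; the per cent of the stretch measures something else, the place on the way.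

How high does the path go? Recomputed on these geometries, the path shows a barrier that comes to 23.2 kcal/mol above the minimum at the reactant end of the path, in electronic energy at ωB97M-V/def2-TZVP//B3LYP-D3(BJ)/def2-SVP in the gas phase. The path's own profile has a barrier that comes to 18.7 kcal/mol above the minimum at the reactant end of the path, in electronic energy at B3LYP-D3(BJ)/def2-SVP in the gas phase. The blind forecast of 26.0 kcal/mol for the barrier in electronic energy above the minimum at the reactant end of the path at B3LYP-D3(BJ)/def2-SVP in the gas phase turned out 7.3 kcal/mol too high.

Do the two bonds change together or one after the other? O7-C4 has made half of its change by 47% of the stretch of the path in which the bonds change, and C5-C8 has made half of its change by 50% of that stretch. At the transition state, O7-C4 and C5-C8 are about equally far along. On the sequence, the blind forecast that O7-C4 would change before C5-C8 along the path stays open: the calculation does not settle it. As to the course of the path, the forecast that the path would run in one stage holds: along the path the bonds change in one stage.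

Beyond the transition state, attention stays on C5-C8 and O7-C4. 74% of the way along the stretch of the path in which the bonds change, the electronic energy at B3LYP-D3(BJ)/def2-SVP in the gas phase lies 2.3 kcal/mol below the minimum at the reactant end of the path; C5-C8 measures 1.84 Å (bond order 0.78), O7-C4 measures 2.07 Å (0.15). The point at 74% of that stretch is not the path's end: its energy stands 39.2 kcal/mol above the minimum at the product end of the path. The whole step has a reaction energy that comes to -41.5 kcal/mol between the minima at the two ends of the path, in electronic energy at B3LYP-D3(BJ)/def2-SVP in the gas phase.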